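`CC(C)C[C@H:5]1[CH2:3][C@@H:10]2[CH:6]=[CH:9][C@H:4]1[CH:2]=[CH:7]2`

Do C10-C3 and C4-C5 both have to break in `CC(C)C[C@H:5]1[CH2:3][C@@H:10]2[CH:6]=[CH:9][C@H:4]1[CH:2]=[CH:7]2>>CC(C)C[CH:5]=[CH2:3].[cH:10]1[cH:6][cH:9][cH:4][cH:2][cH:7]1`, and which bond is made in their place?

As drawn, from left to right, this step is a retro-Diels-Alder loss of an alkene from a bicyclooctadiene to an arene.

Both break, and no new bond joins two atoms that were apart in the reactant. The reactant is a bicyclic diene whose bridgehead carbons are C10 and C4, each with one hydrogen. Three two-carbon bridges span them: C3 and C5, then C6 and C9, then C2 and C7. C10 is bonded to C3, C6 and C7; C4 is bonded to C5, C9 and C2.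

What becomes of the saturated bridge? C5-C3 rises to a double bond, and the pair leaves as the alkene. C3 is its methylene end, with two hydrogens. C5 carries one hydrogen and the isobutyl group.

What becomes of the other six carbons? C10, C6, C9, C4, C2 and C7 already stand in a six-membered ring in the reactant, and they are the ring of benzene. C10-C6, C10-C7, C9-C4 and C4-C2, single as drawn in the reactant, gain double-bond character. C6-C9 and C2-C7 are the two double bonds of the reactant and are ring bonds of benzene in the product.

The geometries are those optimised in the gas phase, and a solvent model enters by single-point energies on them; a barrier is counted from the reactant at its lowest located minimum; all barriers rest on electronic energies from B3LYP-D3(BJ)/def2-SVP. This step's barrier is 28.3 kcal/mol in the gas phase and 28.0 kcal/mol in a conductor-like polarizable continuum model of acetonitrile: the change of medium shifts the barrier by -0.3 kcal/mol. With 158 steps of this class counted, eight of ten shifts lie from -1.2 kcal/mol to -0.1 kcal/mol, around a median of -0.7 kcal/mol; this step, itself counted, lies within that span. For a further step that belongs to this class, the class's rule gives that step's barrier in the conductor-like model of acetonitrile as the one in the gas phase less 0.7 kcal/mol, in most cases within 0.6 kcal/mol (so far does the span reach from its median); the margin takes up the spread of the shift: how near a continuum model comes to a real solvent is another matter; more than half of the median shift is margin here (0.6 kcal/mol of 0.7 kcal/mol): the direction carries to a further step, the size much less so. Taking this step as the case, 28.3 kcal/mol less 0.7 kcal/mol is 27.6 kcal/mol; the calculation in the conductor-like model of acetonitrile gives 28.0 kcal/mol, and that leaves 0.4 kcal/mol, inside the margin; had nothing been taken off, only 0.3 kcal/mol would lie between the two: this step is served better without the rule.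

How often such an estimate holds was counted on some computed cases of the class; for further cases it may hold less often.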